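`O=C1CC[N+:9](=[CH2:1])[N-:5]1.CS[C:6]#[CH:8]>>CS[C:6]1=[CH:8][N:5]2C(=O)CC[N:9]2[CH2:1]1`

`O=C1CC[N+:9](=[CH2:1])[N-:5]1.FC(F)(F)[C:6]#[CH:8]>>O=C1CC[N:9]2[CH2:1][C:6](C(F)(F)F)=[CH:8][N:5]12`

As drawn, from left to right, either reaction is a 1,3-dipolar cycloaddition of an azomethine imine to an alkyne.

The methylthio member and the trifluoromethyl member share one azomethine imine: a five-membered ring of N5, N9, two methylene carbons and a carbonyl carbon, with the carbonyl carbon bonded to N5. N9 carries the formal positive charge and an exocyclic double bond to the methylene carbon C1; N5 carries the formal negative charge. Each partner is a terminal alkyne, with a hydrogen on C8 and the varied group on C6. In both members two bonds form, C1-C6 and N5-C8, and none breaks. C1-N9 drops to a single bond, and the C6-C8 triple bond becomes a double bond. The one group that is changed sits on C6: a methylthio group, bonded through sulfur, in the methylthio member, and a trifluoromethyl group, bonded through its carbon, in the trifluoromethyl member. C6 gains a bond, so the group stands directly on a reacting atom. Each product is neutral and bicyclic: a new five-membered ring of C1, C6, C8, N5 and N9, with its double bond between C6 and C8, shares the nitrogen-nitrogen bond with the original ring, which keeps its carbonyl group.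

One set of geometries, from B3LYP-D3(BJ)/def2-SVP, serves both levels; every barrier below is an electronic energy in the gas phase; the zero of both barriers is the separated molecules; gaps of 1.0 kcal/mol or less are left uncalled. The methylthio member's barrier stands at 7.9 kcal/mol and the trifluoromethyl member's at 4.5 kcal/mol at M06-2X/def2-TZVP, a gap of 3.4 kcal/mol with the trifluoromethyl member as the lower. At ωB97M-V/def2-TZVP the barrier is 6.9 kcal/mol for the methylthio member and 3.7 kcal/mol for the trifluoromethyl member: the two lie 3.2 kcal/mol apart, and the trifluoromethyl member has the lower barrier. The methylthio member's barrier moves by -1.0 kcal/mol from M06-2X/def2-TZVP to ωB97M-V/def2-TZVP, the trifluoromethyl member's by -0.8 kcal/mol; taken as the trifluoromethyl member's barrier less the methylthio member's, the gap is -3.4 kcal/mol at M06-2X/def2-TZVP and -3.2 kcal/mol at ωB97M-V/def2-TZVP, a move of 0.2 kcal/mol. With 259 pairs of 252 reactions of this class counted, the median size of a barrier's move is 1.0 kcal/mol, that of a gap's move 0.2 kcal/mol; 0.4 kcal/mol or less is the move of eight gaps in ten; 197 of the pairs have a gap that is called at M06-2X/def2-TZVP: at ωB97M-V/def2-TZVP the order is kept in 196 of these, turned round in none and too close to call in 1; the class's count takes in this pair too. Turning to a further pair of the class, what the gap is at M06-2X/def2-TZVP serves as the estimate at ωB97M-V/def2-TZVP, and eight of ten stay within 0.4 kcal/mol of that; a single barrier is another matter: its median move, 1.0 kcal/mol, is at least twice the gap's, 0.2 kcal/mol; these numbers leave aside how near either level comes to the truth. This pair's own move of the gap, 0.2 kcal/mol, lies within the 0.4 kcal/mol that covers eight cases of ten; the order of the two holds, with the trifluoromethyl member the lower at M06-2X/def2-TZVP as at ωB97M-V/def2-TZVP.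

How often such an estimate holds was counted on some computed cases of the class; for further cases it may hold less often.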